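`CS[C:2](=[S:9])[O:7][CH2:1][CH2:4]CC#N>>CS[C:2]([SH:9])=[O:7].N#CC[CH:4]=[CH2:1]`

`CNC(=O)[CH2:4][CH2:1][O:7][C:2](SC)=[S:9]>>CNC(=O)[CH:4]=[CH2:1].CS[C:2](=[O:7])[SH:9]`

The pair shown is made of two reactions of a single class: from left to right as drawn, a Chugaev elimination each time.

Same in both: one xanthate on the left-hand side, with C2 bearing a methylthio group, S9 and O7, and with O7 tied through C1 to C4, where H4 sits. The right-hand side has two molecules each time. One of them is identical for the cyanomethyl member and the methylcarbamoyl member, `CS[C:2](=[O:7])[SH:9]`, and in it the former H4 sits on S9. The other is an alkene ending in the methylene carbon C1, and it differs: `[CH2:1]=[CH:4]CC#N` for the cyanomethyl member, `[CH2:1]=[CH:4]C(=O)NC` for the methylcarbamoyl member. Now the bonds, for both. H4-S9 forms. H4-C4 breaks. C1-O7 breaks. C4-C1 rises to a double bond. O7-C2 rises to a double bond. C2-S9 drops to a single bond. The changed group stands on C4 itself, on both sides of each reaction, right on an atom whose bonds change: a cyanomethyl group in the cyanomethyl member, a methylcarbamoyl group in the methylcarbamoyl member. In the cyanomethyl member a methylene carbon joins C4 to the cyano group. In the methylcarbamoyl member the carbonyl carbon is bonded directly to C4, with the methylamino end beyond it.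

The four reaction energies are electronic energies, computed for the gas phase; right-hand side less left-hand side, taken between the separate, relaxed molecules of the two sides: that is either member's reaction energy; a difference of 1.0 kcal/mol or less is too close to call; above that, the lower reaction energy is the more negative or less positive one; the structures of reactants and products were optimised once, at B3LYP-D3(BJ)/def2-SVP, and both levels use them.

The cyanomethyl member has a reaction energy of 13.9 kcal/mol at M06-2X/def2-TZVP, the methylcarbamoyl member one of 15.5 kcal/mol, so that the cyanomethyl member lies 1.6 kcal/mol lower.

At ωB97M-V/def2-TZVP the reaction energy of the cyanomethyl member is 12.6 kcal/mol and that of the methylcarbamoyl member 13.9 kcal/mol; the two differ by 1.3 kcal/mol, with the cyanomethyl member the lower.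

The methylcarbamoyl member's reaction energy less the cyanomethyl member's equals the energy of an exchange on paper, in which the methylcarbamoyl member's reaction runs forwards and the cyanomethyl member's backwards.

Putting ωB97M-V/def2-TZVP in place of M06-2X/def2-TZVP shifts the cyanomethyl member's reaction energy by -1.3 kcal/mol and the methylcarbamoyl member's by -1.6 kcal/mol; that takes the difference from +1.6 kcal/mol to +1.3 kcal/mol: a change of 0.3 kcal/mol.

In this class, where 74 pairs of 90 reactions are counted, a reaction energy shifts by 0.9 kcal/mol in the median, a difference by 0.3 kcal/mol (sizes only); eight in ten differences change by 0.6 kcal/mol at most; a lower member is named at M06-2X/def2-TZVP in 59 pairs; at ωB97M-V/def2-TZVP that member stays lower in 57, gives way in none, and the call is too close in 2; this pair was itself counted.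

Given a further pair from this class, carry the difference at M06-2X/def2-TZVP over unchanged; eight times out of ten the difference at ωB97M-V/def2-TZVP lies within 0.6 kcal/mol of that; in 57 of the 59 ranked pairs the lower member stays the same; single reaction energies are shifted at least twice as much, 0.9 kcal/mol against 0.3 kcal/mol in the median; whether either level is right in itself, these counts do not say.

For this pair the rule is off by 0.3 kcal/mol, a miss within the 0.6 kcal/mol that covers eight pairs in ten; the ranking is the same both times: the cyanomethyl member lies lower at M06-2X/def2-TZVP and at ωB97M-V/def2-TZVP.

How often such an estimate holds was counted on some computed cases of the class; for further cases it may hold less often.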